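Question: for the step `C[C:6]1=[CH:9][CH2:10][C:5](c2ccc(C#N)cc2)=[CH:11][CH2:4]1>>C[c:6]1[cH:9][cH:10][c:5](-c2ccc(C#N)cc2)[cH:11][cH:4]1.[H][H]`, how high is the barrier at each of two levels of calculation, and what allowance does a next step of its class need? H10-C10 and C4-H4 have to break, and H10-H4 has to form. The step drawn here, read from left to right, is a loss of dihydrogen from a cyclohexa-1,4-diene to an arene. The reactant is a six-membered carbon ring with two double bonds, C9-C6 and C11-C5. The two remaining ring atoms, C10 and C4, are methylene carbons that stand opposite each other across the ring: C10 lies between C9 and C5, and C4 lies between C6 and C11. H10 is one of the two hydrogens on C10, and H4 is one of the two hydrogens on C4. C6 carries a methyl group, and C5 carries a phenyl ring with a cyano group in the para position. C9 and C11 each carry one hydrogen. One product is dihydrogen `[H][H]`, held by the new bond H10-H4. The other product is the arene `C[c:6]1[cH:9][cH:10][c:5](-c2ccc(C#N)cc2)[cH:11][cH:4]1`, whose new benzene ring is built from the six carbons of the reactant's ring: C10-C9, C10-C5, C6-C4 and C4-C11 gain double-bond character, and C10 and C4 now each bear one hydrogen.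

Counted from the reactant at its lowest located minimum: electronic energies, gas phase, geometries from B3LYP-D3(BJ)/def2-SVP throughout. At B3LYP-D3(BJ)/def2-SVP this step's barrier is 46.4 kcal/mol, at B3LYP-D3(BJ)/def2-TZVP 46.7 kcal/mol: a move by +0.3 kcal/mol. In its class, 100 steps computed alike, the same change comes to +0.4 kcal/mol in the median and to between +0.2 kcal/mol and +0.6 kcal/mol in eight of ten: this step lies inside that span. For a next step computed alike expect the barrier at B3LYP-D3(BJ)/def2-TZVP within 0.2 kcal/mol of its barrier at B3LYP-D3(BJ)/def2-SVP plus the class's median: it held in eight of ten or more of these steps. Taken as it is, this step's barrier at B3LYP-D3(BJ)/def2-SVP misses the one at B3LYP-D3(BJ)/def2-TZVP by 0.3 kcal/mol; once the median is added the distance is 0.1 kcal/mol (the sum: 46.8 kcal/mol): within the allowance. This step is itself among the 100 steps counted.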